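Start with the groups on the reacting atoms, and read them off this drawing: `[cH:8]1[cH:1][n:11][n:6][cH:7][n:10]1.NC(=O)[CH:3]=[CH2:5]>>NC(=O)[C@@H:3]1[C@H:1]2[CH:8]=[N:10][C@H:7]([N:6]=[N:11]2)[CH2:5]1`. As drawn, from left to right, this step is a Diels-Alder reaction of an azine with an alkene.

What do you find on the left side? The first molecule is a triazine, a six-membered ring of three nitrogens and three carbons, and every one of those carbons carries a hydrogen. Its reacting carbons are C1 and C7. What stands next to them? C1 has N11 and C8 as ring neighbours, and C7 lies between two nitrogens, N6 and N10. The second molecule is acrylamide: C3 carries the amide group and one hydrogen, and C5 is a methylene end.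

And the right side? You see one bicyclic molecule, with C1 and C7 as its bridgeheads and three bridges of two atoms each between them: C8 and N10, N11 and N6, C3 and C5. Two bonds form, C1-C3 and C7-C5. The new C1-C3 joins the carbon bearing the amide group to a carbon bearing N11, and the new C7-C5 joins the methylene end to a carbon bearing two nitrogens. No bond breaks. C3-C5, C1-N11, N6-C7, C8-C1 and C7-N10 each drop to a single bond. N11-N6 rises to a double bond, and C8-N10 rises to a double bond.

Both levels are run on one set of geometries, from B3LYP-D3(BJ)/def2-SVP; a reaction energy is the difference between the separate, relaxed molecules of the two sides; the comparison is of electronic energies in the gas phase. For this step the calculation gives a reaction energy of -16.5 kcal/mol at M06-2X/def2-TZVP and of -19.0 kcal/mol at ωB97M-V/def2-TZVP; the shift is -2.5 kcal/mol. Within the class, over 586 counted steps, the shift has a median of -3.1 kcal/mol, eight of ten from -3.7 kcal/mol to -2.6 kcal/mol; among those counted, this step lies over that span. As to a further step of the class, its reaction energy at M06-2X/def2-TZVP less 3.1 kcal/mol stands for the one at ωB97M-V/def2-TZVP, give or take 0.6 kcal/mol (how far that span reaches from its median); the margin tells how well the one level can stand in for the other in this class, not how accurate either is. For this step the rule yields -16.5 kcal/mol less 3.1 kcal/mol, that is -19.6 kcal/mol; at ωB97M-V/def2-TZVP the calculation gives -19.0 kcal/mol; the two values lie 0.6 kcal/mol apart, inside the margin; a step beyond the span's end nearer the median can still lie inside the margin, which is the span's longer side.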